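`N#C[C:1]1=[CH:5]C[CH:6]=[CH:2]1.FC(F)(F)[CH:4]=[O:9]`

Start with the bonds. C6-C4 forms and C5-O9 forms, joining the two ends of the ring's diene unit to the aldehyde carbon and oxygen of `[O:9]=[CH:4]C(F)(F)F`. In the drawn structures C2-C1 rises to a double bond, while C6-C2, C1-C5 and C4-O9 each drop to a single bond. The reacting atoms form a ring of six atoms at the transition state, exo in both members. The whole step for the cyano member is `N#C[C:1]1=[CH:5]C[CH:6]=[CH:2]1.FC(F)(F)[CH:4]=[O:9]>>N#C[C:1]1=[CH:2][C@@H:6]2C[C@H:5]1[O:9][C@H:4]2C(F)(F)F`.

What is changed? Only the group on C1: a cyano group in `N#C[C:1]1=[CH:5]C[CH:6]=[CH:2]1`, a methyl group in `C[C:1]1=[CH:5]C[CH:6]=[CH:2]1`. C1 itself receives no new bond. It stands next to C5, the carbon that binds O9, and C6 is two bonds away across C2.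

What has to be known first is the height of each barrier. Before any energy, the convention: what follows is electronic energy at ωB97M-V/def2-TZVP on geometries from B3LYP-D3(BJ)/def2-SVP in the gas phase wherever nothing else is named, with each barrier counted from the separated molecules. For the pair, going from the methyl member to the cyano member raises the barrier in electronic energy above the separated molecules at ωB97M-V/def2-TZVP//B3LYP-D3(BJ)/def2-SVP in the gas phase by 2.5 kcal/mol, from 12.4 kcal/mol to 14.9 kcal/mol.

Which new bond does the group touch most directly? C5 is the neighbour of C1. The bond to ask about is C5-O9. A word on the measure: by bond order is meant the Wiberg bond order in the IAO basis, at B3LYP-D3(BJ)/def2-SVP. For this bond, the share of its change in bond order that C5-O9 has made at the transition state of the methyl member, 30%, is smaller than that at the transition state of the cyano member, 36%. How does it stand against the other new bond in the methyl member? There, at the transition state of the methyl member, C5-O9 is less advanced than C6-C4.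

What of C6-C4, and of the two new bonds on average? In the calculation, the two members are about the same in the mean share of their change in bond order that the two forming bonds have made and the share of its change in bond order that C6-C4 has made, all at the transition state.

How evenly do the six bonds change? By the computed measure, the synchronicity at the transition state of the cyano member, 0.84, is larger than that at the transition state of the methyl member, 0.75. Where along the path does the saddle point lie? By the same bond orders, the transition state is central in both members.

Where does the step end? For the products, the reaction energy in electronic energy between the separate, relaxed molecules of the two sides at ωB97M-V/def2-TZVP//B3LYP-D3(BJ)/def2-SVP in the gas phase for the cyano member, -19.6 kcal/mol, is higher than that for the methyl member, -21.8 kcal/mol.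

One question remains: what do the barriers look like on the level of the geometries themselves? There, the barrier in electronic energy above the separated molecules at B3LYP-D3(BJ)/def2-SVP in the gas phase for the methyl member, 7.4 kcal/mol, is lower than that for the cyano member, 10.3 kcal/mol.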